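In `C/[CH:9]=[CH:6]/[CH:4]=[CH2:8].O=C(C1CC1)[CH:5]=[CH2:7]>>C[C@@H:9]1[CH:6]=[CH:4][CH2:8][CH2:7][C@@H:5]1C(=O)C1CC1` a methyl group stands on C9, at one end of the four-carbon chain C9, C6, C4, C8, and C8 at the other end carries only hydrogens. In the partner, the carbonyl carbon of a cyclopropyl ketone is attached to C5, and C7 is the methylene end of the double bond C7-C5. As drawn, from left to right, this step is a Diels-Alder reaction. Two bonds form, C8-C7 and C9-C5. C4-C6 rises to a double bond, while C8-C4, C6-C9 and C7-C5 each drops to a single bond. At the transition state, which is endo, the reacting atoms form a ring of six atoms.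

From these structures the forecaster reasoned that the ketone on C5 would pull electron density from the alkene and lower its empty orbital. The methyl group on C9 should raise the filled orbital of the diene. With both groups in place, the barrier should lie below that of an unactivated diene and alkene. The two new carbon-carbon single bonds, gained at the cost of two pi bonds, should release energy; the lost conjugation of the ketone should temper that release.

The setting, unless another is named: electronic energy, ωB97M-V/def2-TZVP//B3LYP-D3(BJ)/def2-SVP, the gas phase, with a barrier measured from the separated molecules. For this saddle point the calculation arrives at a 14.5 kcal/mol barrier at ωB97M-V/def2-TZVP//B3LYP-D3(BJ)/def2-SVP in the gas phase, in electronic energy, above the separated molecules. The blind forecast of 17.5 kcal/mol for the barrier in electronic energy above the separated molecules at ωB97M-V/def2-TZVP//B3LYP-D3(BJ)/def2-SVP in the gas phase proved 3.0 kcal/mol too high.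

The two partners also form a complex, and that minimum offers a second starting point for the count. From it the same saddle point stands at a 16.2 kcal/mol barrier at ωB97M-V/def2-TZVP//B3LYP-D3(BJ)/def2-SVP in the gas phase, in electronic energy, above the complex of the two partners.

The same structures can also be taken to other levels of theory. Keeping the structures of the saddle point and of the minima on both sides as B3LYP-D3(BJ)/def2-SVP gave them, the barrier in electronic energy above the separated molecules in the gas phase is 7.5 kcal/mol at B3LYP-D3(BJ)/def2-SVP, 19.0 kcal/mol at B3LYP/6-31G(d), 11.5 kcal/mol at B3LYP-D3(BJ)/def2-TZVP, 8.6 kcal/mol at PBE0-D3(BJ)/def2-TZVP and 14.5 kcal/mol at ωB97M-V/def2-TZVP. Taking the shifts one at a time, from B3LYP-D3(BJ)/def2-SVP to B3LYP/6-31G(d)//B3LYP-D3(BJ)/def2-SVP the barrier, counted from the separated molecules, rises by 11.5 kcal/mol; both barriers are in electronic energy in the gas phase. Next, from B3LYP-D3(BJ)/def2-SVP to B3LYP-D3(BJ)/def2-TZVP//B3LYP-D3(BJ)/def2-SVP the barrier, counted from the separated molecules, rises by 4.0 kcal/mol; both barriers are in electronic energy in the gas phase. Finally, from B3LYP-D3(BJ)/def2-SVP to PBE0-D3(BJ)/def2-TZVP//B3LYP-D3(BJ)/def2-SVP the barrier, counted from the separated molecules, rises by 1.1 kcal/mol; both barriers are in electronic energy in the gas phase.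

The path ends on a reaction energy of -36.7 kcal/mol at ωB97M-V/def2-TZVP//B3LYP-D3(BJ)/def2-SVP in the gas phase, in electronic energy, between the minima at the two ends of the path. Another level gives a reaction energy of -33.3 kcal/mol at B3LYP-D3(BJ)/def2-SVP in the gas phase, in electronic energy, between the minima at the two ends of the path. The calculation also reaches a reaction energy of -45.1 kcal/mol at ωB97M-V/def2-TZVP//B3LYP-D3(BJ)/def2-SVP in the gas phase, in electronic energy, between the separate, relaxed molecules of the two sides. The blind forecast of -38.0 kcal/mol for the reaction energy in electronic energy between the separate, relaxed molecules of the two sides at ωB97M-V/def2-TZVP//B3LYP-D3(BJ)/def2-SVP in the gas phase proved 7.1 kcal/mol too high.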